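The bonds to make and break in `CO[B:4](OC)[C@H:2]1[CH:1]=[CH:3][C:5](c2ccoc2)=[CH:8]1>>CO[B:4](OC)[C@@H:1]1[CH:2]=[CH:8][C:5](c2ccoc2)=[CH:3]1` are these: B4-C1 forms and B4-C2 breaks. The step drawn here, read from left to right, is a [1,5]-sigmatropic shift of a boryl group around a cyclopentadiene ring. The two sides of this step are mirror images of one molecule, which a drawing without stereo marks does not show: the step is degenerate.

The reactant is built on a five-membered carbon ring, and going round it the atoms are C2, C1, C3, C5 and C8. C2 is the one saturated ring carbon, and it carries a hydrogen and the boron B4. The ring's two double bonds are C1-C3 and C5-C8, which makes the diene the chain C1, C3, C5, C8, with both of its ends bonded to C2. B4 is three-coordinate: beside C2 it holds two methoxy oxygens, and these are its whole substituent set. C1, the carbon that receives the boron, is a ring neighbour of C2 and carries one hydrogen. C3 and C8 carry one hydrogen each. C5 has none; its substituent is a furan ring, joined through a ring carbon that has no bond to the furan oxygen. Counted round the ring, C5 lies two bonds from C2 by way of C8.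

In the product, C1 is the saturated ring carbon, bearing a hydrogen and B4, and C2 is an alkene carbon with one hydrogen. C2-C8 rises to a double bond and C3-C5 rises to a double bond, while C1-C3 drops to a single bond and C5-C8 drops to a single bond.

Both barriers are electronic energies in the gas phase, counted from the reactant at its lowest located minimum, on geometries from B3LYP-D3(BJ)/def2-SVP. 15.9 kcal/mol at B3LYP-D3(BJ)/def2-SVP, 15.5 kcal/mol at ωB97M-V/def2-TZVP: this step's barrier moves by -0.4 kcal/mol between the two. The class's own record, 61 steps computed alike: a median move of -1.1 kcal/mol, eight of ten from -2.2 kcal/mol to -0.4 kcal/mol: this step lies at the upper edge of that span. For a next step computed alike expect the barrier at ωB97M-V/def2-TZVP within 1.1 kcal/mol of its barrier at B3LYP-D3(BJ)/def2-SVP plus the class's median: in the class itself that held for eight of ten or more of the steps. Taken as it is, this step's barrier at B3LYP-D3(BJ)/def2-SVP misses the one at ωB97M-V/def2-TZVP by 0.4 kcal/mol; with the median added the sum reads 14.8 kcal/mol and misses by 0.7 kcal/mol: within the allowance; here the barrier at B3LYP-D3(BJ)/def2-SVP taken as it is lies nearer than the sum. This step is not among the 61 steps counted.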